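Three nitrogen atoms in a row make up the azide `N#CC[N:7]=[N+:6]=[N-:9]`: N7 carries a methylene group, that methylene carries a cyano group, and N9 at the other end of the chain carries no substituent. The alkene `[CH2:4]=[C:5](C)C` has its double bond between C4 and C5: C4 is a methylene end with two hydrogens, and C5 bears two methyl groups. The step as drawn is `N#CC[N:7]=[N+:6]=[N-:9].C[C:5](C)=[CH2:4]>>C[C:5]1(C)[N:9]=[N:6][N:7](CC#N)[CH2:4]1`. The step drawn here, read from left to right, is a 1,3-dipolar cycloaddition of an azide to an alkene. In the azide as drawn, N6 bears a formal positive charge and N9 a formal negative charge, whereas the product `C[C:5]1(C)[CH2:4][N:7](CC#N)[N:6]=[N:9]1` bears no formal charges. On the product side, N7-C4 is a new bond and N9-C5 is a new bond. N7-N6 drops to a single bond, and C4-C5 drops to a single bond. The two molecules are joined in one five-membered ring of three nitrogen atoms and two carbon atoms, in the sequence N7, N6, N9, C5, C4. N7 has three bonded neighbours in the product: N6, C4 and the methylene carbon of its side chain. C5 is bonded to N9, C4 and the two methyl carbons. One set of geometries, optimised at B3LYP-D3(BJ)/def2-SVP, serves both levels; by reaction energy is meant the difference between the separate, relaxed molecules of the two sides; electronic energies in the gas phase are used throughout. The reaction energy of this step is -31.8 kcal/mol at B3LYP-D3(BJ)/def2-SVP, -25.3 kcal/mol at B3LYP-D3(BJ)/def2-TZVP, a shift of +6.5 kcal/mol. In this class, with 636 steps counted, the median shift is +6.8 kcal/mol and eight of ten fall between +6.1 kcal/mol and +8.1 kcal/mol; this step is among those counted and lies inside that span. For a further step of this class, its reaction energy at B3LYP-D3(BJ)/def2-SVP plus 6.8 kcal/mol stands for the one at B3LYP-D3(BJ)/def2-TZVP; 1.3 kcal/mol is the margin, as far as that span reaches from the median; that margin is on the change of level alone. On this step: -31.8 kcal/mol plus 6.8 kcal/mol gives -25.0 kcal/mol; at B3LYP-D3(BJ)/def2-TZVP the calculation gives -25.3 kcal/mol, 0.3 kcal/mol away, inside the margin. With the geometries unchanged, a better level, ωB97M-V/def2-TZVP, gives this step a reaction energy of -35.1 kcal/mol.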